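`C/[N+:4]([CH2-:3])=[CH:7]\C.C/[CH:1]=[CH:2]/CC#N`

The two reactions discussed here differ at one position, and the structures as drawn show where. The dipole `C/[N+:4]([CH2-:3])=[CH:7]\C` is common to both: N4 bears a methyl group and links the methylene end C3 to C7, which carries a methyl group of its own. The alkene partner has a methyl group on C1 and the varied group on C2. In `C/[N+:4]([CH2-:3])=[CH:7]\C.C/[CH:1]=[CH:2]/CC#N>>C[N:4]1[CH2:3][C@@H:1](C)[C@H:2](CC#N)[C@@H:7]1C` that group is cyanomethyl, and in `C/[N+:4]([CH2-:3])=[CH:7]\C.C/[CH:1]=[CH:2]/OC(F)(F)F>>C[N:4]1[CH2:3][C@@H:1](C)[C@H:2](OC(F)(F)F)[C@@H:7]1C` it is trifluoromethoxy. In both reactions C7-C2 and C3-C1 form, and the product is a five-membered ring containing N4. The varied group therefore sits on C2, an atom of a new bond. In the cyanomethyl member a methylene stands between C2 and the cyano group. In the trifluoromethoxy member an oxygen is bonded to C2 itself, and the trifluoromethyl group sits on that oxygen.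

The forecaster pictured a nucleophilic dipole and reasoned that the barrier would depend on how electron-poor the alkene partner was. The cyano group was expected to reach C2 only weakly across the methylene, and the alkene would then behave nearly like a plain dialkyl alkene. In the trifluoromethoxy alkene the trifluoromethyl group was thought to drain the oxygen lone pair heavily. The oxygen group would then act as a strong withdrawing group at C2 itself, and it would also make C2 easier to pyramidalize. The forecaster concluded that the trifluoromethoxy member would have the lower barrier by a margin it estimated.

What follows is electronic energy at ωB97M-V/def2-TZVP on geometries from B3LYP-D3(BJ)/def2-SVP in the gas phase, with each barrier counted from the separated molecules, wherever nothing else is named. The blind forecast that the trifluoromethoxy member would have the lower barrier holds: the barrier in electronic energy above the separated molecules at ωB97M-V/def2-TZVP//B3LYP-D3(BJ)/def2-SVP in the gas phase for the cyanomethyl member, -3.3 kcal/mol, is higher than that for the trifluoromethoxy member, -4.4 kcal/mol. On the size of the gap, the blind forecast of 2.0 kcal/mol for the gap by which the trifluoromethoxy member would lie below the other, both barriers taken in electronic energy above the separated molecules at ωB97M-V/def2-TZVP//B3LYP-D3(BJ)/def2-SVP in the gas phase, came out 0.9 kcal/mol too large, which counts as a hit. As one figure for the pair, the barrier in electronic energy above the separated molecules at ωB97M-V/def2-TZVP//B3LYP-D3(BJ)/def2-SVP in the gas phase of the cyanomethyl member lies 1.1 kcal/mol above that of the trifluoromethoxy member. For comparison, the barrier in electronic energy above the separated molecules at B3LYP-D3(BJ)/def2-SVP in the gas phase for the trifluoromethoxy member, -7.2 kcal/mol, and that for the cyanomethyl member, -6.9 kcal/mol, are about the same.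

The transition states come next. By bond order is meant the Wiberg bond order in the IAO basis, by charge the IAO charge, at B3LYP-D3(BJ)/def2-SVP. The varied group stands on C2, and the bond to look at next is C7-C2. C7-C2 at the transition state of the cyanomethyl member, 2.60 Å, is longer than that bond at the transition state of the trifluoromethoxy member, 2.51 Å. At the other new bond, C3-C1 at the transition state of the trifluoromethoxy member, 2.55 Å, is longer than that bond at the transition state of the cyanomethyl member, 2.47 Å. Within the cyanomethyl member, C3-C1 and C7-C2 are about equally far along at the transition state of the cyanomethyl member. The trifluoromethoxy member gives the same kind of statement: C3-C1 and C7-C2 are about equally far along at the transition state of the trifluoromethoxy member. On the position along the path, the transition state is early in both members.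

The charges on the two alkene carbons can now be set side by side. At the carbon that carries the varied group, the charge on C2 at the transition state of the cyanomethyl member, -0.19 e, is more negative than that at the transition state of the trifluoromethoxy member, -0.02 e. At its neighbour, the charge on C1 at the transition state of the trifluoromethoxy member, -0.16 e, and that at the transition state of the cyanomethyl member, -0.14 e, are about the same. At the end of the step, the reaction energy in electronic energy between the separate, relaxed molecules of the two sides at ωB97M-V/def2-TZVP//B3LYP-D3(BJ)/def2-SVP in the gas phase for the trifluoromethoxy member, -79.5 kcal/mol, is lower than that for the cyanomethyl member, -78.3 kcal/mol.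

Which distance at the transition state goes with the barrier in this pair?

In this pair the lower barrier in electronic energy above the separated molecules at ωB97M-V/def2-TZVP//B3LYP-D3(BJ)/def2-SVP in the gas phase goes with the longer C3-C1 distance at the transition state.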